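The bonds to make and break, read off `C=C[C:4]#[N+:1][O-:5].FC(F)(F)Oc1ccc([C:7]#[N:3])cc1>>C=C[c:4]1[n:1][o:5][c:7](-c2ccc(OC(F)(F)F)cc2)[n:3]1`, are these: C4-N3 and O5-C7 form, C4-N1 drops to a double bond, and N3-C7 drops to a double bond. As drawn, from left to right, this step is a 1,3-dipolar cycloaddition of a nitrile oxide to a nitrile. The nitrile oxide is a short open chain of five heavy atoms, running from a vinyl group through C4 and N1 to O5. C4 is joined to N1 by a triple bond, and N1 is joined to O5 by a single bond. N1 carries a formal positive charge and O5 a formal negative charge. The vinyl group on C4 is the one substituent of this molecule, and its carbon-carbon double bond is drawn the same on both sides of the arrow. The nitrile partner is a benzene ring with two groups set para to each other. One is the cyano group, with C7 on the ring and a triple bond from C7 to N3. The other is a trifluoromethoxy group, bound to the ring through its oxygen. This molecule carries no formal charges. The pairing of ends is carbon C4 with nitrogen N3, and oxygen O5 with carbon C7. N1-O5 is drawn as a single bond on both sides of the arrow. Every pair of atoms bonded in the reactants is still bonded in the product, and the formal charges on N1 and O5 are gone. New in the product is a five-membered oxadiazole ring, in which C4 bears the vinyl group and C7 bears the benzene ring with its trifluoromethoxy group. Counted from the separated molecules: electronic energies, gas phase, geometries from B3LYP-D3(BJ)/def2-SVP throughout. Between M06-2X/def2-TZVP and ωB97M-V/def2-TZVP this step's barrier moves by -3.0 kcal/mol: from 15.0 kcal/mol to 12.0 kcal/mol. Its class, 32 steps computed alike, has a median of -2.9 kcal/mol for that change, with eight of ten from -3.2 kcal/mol to -2.4 kcal/mol: this step lies inside that span. For a next step of this class computed alike: add the class's median to the barrier at M06-2X/def2-TZVP and allow for 0.5 kcal/mol: in eight of ten or more of these steps the sum lay that near the barrier at ωB97M-V/def2-TZVP. For this step the sum is 12.1 kcal/mol and the barrier at ωB97M-V/def2-TZVP 12.0 kcal/mol: 0.1 kcal/mol apart, within the allowance; with nothing added the two barriers lie 3.0 kcal/mol apart; this step is itself among the 32 steps counted.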